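Read the drawing with me and look at what sits on the reacting atoms: `[CH3:5][OH:1].FC(F)[C:6](c1cccc(C(F)(F)F)c1)=[O:8]>>[CH2:5]=[O:1].FC(F)[C@H:6](c1cccc(C(F)(F)F)c1)[OH:8]`. On the left, C5 carries three hydrogens and O1, and O1 carries one hydrogen, while C6 carries O8 and two carbon groups, both of them with fluorine somewhere on them. As drawn, from left to right, this step is an uncatalysed transfer of two hydrogens from an alcohol to a carbonyl group.

What is each molecule? The alcohol is methanol, a single carbon C5 joined to O1. One of its three carbon-bound hydrogens is named H5, and the hydrogen on oxygen is H1. The carbonyl partner is a ketone, with C6 doubly bonded to O8. What are the two carbon groups on C6? One is a difluoromethyl group, a carbon with two fluorines and one hydrogen, bonded directly to C6. The other is a benzene ring. That ring carries a trifluoromethyl group at the meta position, counted from the ring carbon joined to C6.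

Which bonds change? Take H5, which starts on carbon: H5-C5 breaks and H5-C6 forms. Now take H1, which starts on oxygen: O1-H1 breaks and H1-O8 forms. What about the two carbon-oxygen bonds? C5-O1 rises to a double bond, and C6-O8 drops to a single bond.

What is new on the right? Methanol has become formaldehyde, `[CH2:5]=[O:1]`, with two hydrogens left on C5. The ketone has become a secondary alcohol, `[OH:8][C@@H:6](c1cccc(C(F)(F)F)c1)C(F)F`, in which C6 now bears the former H5 and O8 bears the former H1. With four different groups on it, C6 is a stereocentre, and the drawing gives it one configuration.

In this class two molecules meet at the saddle point; level, geometries and harmonic frequencies: B3LYP-D3(BJ)/def2-SVP; ideal gases, 298.15 K, 1 atm each; barriers count from the separated molecules. A Gibbs free energy of activation adds to the electronic barrier the changes in zero-point energy, thermal enthalpy and, times minus the temperature, entropy. This reaction's barrier: 21.4 kcal/mol in electronic energy, 31.0 kcal/mol in free energy; the correction is +9.6 kcal/mol. The entropy term alone comes to +13.5 kcal/mol: at the saddle point two molecules move as one unit, and free motion has turned into vibration. In the 91 reactions counted for this class the median correction is +9.7 kcal/mol, four in five from +8.9 kcal/mol to +10.4 kcal/mol; here it lies inside that range. A margin of 0.8 kcal/mol around the electronic barrier plus 9.7 kcal/mol took in at least four in five of these reactions: keep it for a further reaction. For this reaction the sum is 31.1 kcal/mol, the computed barrier 31.0 kcal/mol: a gap of 0.1 kcal/mol, inside the margin. With the geometries unchanged, a better level, ωB97M-V/def2-TZVP, gives this step an electronic barrier of 30.6 kcal/mol.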